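Question: how does `[H]/N=N/C(=O)CCN` split into `C=CN` and `[H]/N=N/C=O`, in what sequence do its bonds change, and how high is the barrier?

Start with the labelled structure `[H]/N=N/[C:5](=O)[CH2:6][CH2:1]N`. C5 is a carbonyl carbon. It carries the oxygen, the diazene unit with its terminal hydrogen, and the methylene carbon C6. C6 is joined in turn to C1, and C1 bears the amino group and the hydrogen H1. The chain from C5 through C6 to C1 and on to H1 therefore holds all the reacting atoms.

The products fix what has to happen. In `[H]/N=N/[CH:5]=O` the carbonyl carbon holds H1 in place of C6, so C5-H1 forms. In `N[CH:1]=[CH2:6]` C1 has given up that hydrogen, so C1-H1 breaks. The two fragments are separate molecules, so C6-C5 breaks. C6-C1 rises to a double bond. The reacting atoms C5, C6, C1 and H1 form a ring of four atoms at the transition state.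

Three questions are open. Does the hydrogen leave C1 and reach C5 in a single motion? Where does the cleavage of the carbon-carbon bond stand relative to the hydrogen transfer? Where on the path does the transition state lie, and how high is it?

Two conventions are needed for what comes next. Throughout, by bond order is meant the Wiberg bond order in the IAO basis. Also, unless something else is named, an energy here is an electronic energy at B3LYP-D3(BJ)/def2-SVP in the gas phase, and a barrier is counted from the minimum at the reactant end of the path.

Look at the start of the stretch, and there at the distance from H1 to each of its two carbon partners and at the bond between carbonyl carbon and methylene carbon. In the calculation, 2% into the stretch of the path in which the bonds change, the electronic energy at B3LYP-D3(BJ)/def2-SVP in the gas phase stands at 24.8 kcal/mol above the minimum at the reactant end of the path; C5-H1 is 1.86 Å long (bond order 0.05), C1-H1 is 1.14 Å long (0.86), C6-C5 is 1.53 Å long (0.95).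

Now the hydrogen transfer itself. On its two halves, along the path C1-H1 and C5-H1 change together. In detail, C1-H1 reaches half of its change at 20% of the stretch of the path in which the bonds change, and C6-C5 reaches half of its change at 59% of that stretch. As for the sequence, along the path C1-H1 changes before C6-C5.

Where is the top of the path? The computed profile shows that the transition state comes at 31% of the stretch of the path in which the bonds change. The climb to it comes out as a barrier of 59.2 kcal/mol in electronic energy above the minimum at the reactant end of the path at B3LYP-D3(BJ)/def2-SVP in the gas phase. Single-point energies on the same geometries yield a barrier of 63.8 kcal/mol in electronic energy above the minimum at the reactant end of the path at ωB97M-V/def2-TZVP//B3LYP-D3(BJ)/def2-SVP in the gas phase.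

Beyond the top, the thing to watch is the separation of the two fragments, together with the bond that H1 now has to the carbonyl carbon. On the product side, 76% into the stretch of the path in which the bonds change, the electronic energy at B3LYP-D3(BJ)/def2-SVP in the gas phase stands at 39.8 kcal/mol above the minimum at the reactant end of the path; C5-H1 is 1.12 Å long (bond order 0.87), C1-H1 is 2.32 Å long (0.00), C6-C5 is 2.03 Å long (0.31).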